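Groups at the reacting atoms, read off the drawing. In `C/[N+:6]([CH2-:8])=[CH:5]\[C:3](C)=O`, C8 is a methylene end with a formal minus charge, bonded to N6, which has a formal plus charge and a methyl group. N6 is double-bonded to C5, a carbon with one hydrogen and an acetyl group whose carbonyl carbon is C3. In `C[C:4]#[C:2]Br`, C4 has a methyl group, C2 has a bromine, and a triple bond joins the two. The whole step as drawn: `C/[N+:6]([CH2-:8])=[CH:5]\[C:3](C)=O.C[C:4]#[C:2]Br>>C[N:6]1[CH2:8][C:4](C)=[C:2](Br)[C@H:5]1[C:3](C)=O`. The step drawn here, read from left to right, is a 1,3-dipolar cycloaddition of an azomethine ylide to an alkyne.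

The product is `C[N:6]1[CH2:8][C:4](C)=[C:2](Br)[C@H:5]1[C:3](C)=O`. Two bonds are new: C5-C2 and C8-C4. They close a ring of five atoms, with N6 as its one nitrogen. No atom leaves, and no bond is gone outright. C2-C4, triple in the alkyne, is a double bond in the ring. The double bond between C5 and the nitrogen is a single bond in the product, and neither formal charge remains; the ring nitrogen is neutral. C5 is now a stereocentre, drawn as one configuration, with its hydrogen, its acetyl group, the ring nitrogen and C2 around it.

A reaction energy is the difference between the separate, relaxed molecules of the two sides; the energies are electronic, in the gas phase; the geometries come from B3LYP-D3(BJ)/def2-SVP and stay the same at both levels. The reaction energy of this step is -65.0 kcal/mol at B3LYP/def2-SVP, -74.6 kcal/mol at B3LYP-D3(BJ)/def2-SVP; that is a shift of -9.6 kcal/mol. Among the 482 steps counted for this class, the shift has its median at -7.4 kcal/mol; -9.2 kcal/mol to -6.0 kcal/mol holds eight of ten; among those counted, this step lies under that span. For a further step in this class, the class's rule gives that step's reaction energy at B3LYP-D3(BJ)/def2-SVP as the one at B3LYP/def2-SVP less 7.4 kcal/mol, give or take 1.8 kcal/mol (how far that span reaches from its median); the margin is on the shift between the two levels alone, not on how accurate either level is. This step by the rule: -65.0 kcal/mol less 7.4 kcal/mol comes to -72.4 kcal/mol, where B3LYP-D3(BJ)/def2-SVP gives -74.6 kcal/mol; the two values lie 2.2 kcal/mol apart, outside the margin.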